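`Cl[C:1]#[N+:9][O-:5].COC(=O)[C:4](NC(C)=O)=[CH2:3]`

Ring first. Five atoms take part in it: C1, N9 and O5 from one molecule, C3 and C4 from the other. The step as drawn is `Cl[C:1]#[N+:9][O-:5].COC(=O)[C:4](NC(C)=O)=[CH2:3]>>COC(=O)[C@@:4]1(NC(C)=O)[C:1](Cl)=[N:9][O:5][CH2:3]1`.

On the left stands `Cl[C:1]#[N+:9][O-:5]`. C1 holds the chlorine and is triple-bonded to N9, N9 carries the formal plus charge, and O5, bonded to N9, carries the formal minus charge. The other molecule is `COC(=O)[C:4](NC(C)=O)=[CH2:3]`. Its double bond runs between C4 and the methylene end C3, and C4 also bears the ester group and the acetamido group.

As drawn, from left to right, this step is a 1,3-dipolar cycloaddition of a nitrile oxide to an alkene.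

Now across to the product, `COC(=O)[C@@:4]1(NC(C)=O)[C:1](Cl)=[N:9][O:5][CH2:3]1`. Two bonds form, C1-C4 and O5-C3, and these close the ring. C4-C3 drops to a single bond. C1-N9 is drawn triple on the left and double on the right, and the chlorine stays on C1. O5 stays on N9, so the ring runs C1, N9, O5, C3, C4 and back to C1. C4 ends up as a ring carbon holding both the ester group and the acetamido group, and C3 is now a ring methylene bonded to O5.

Now the path, from the reactant end. Conventions for everything below: the setting, unless another is named: electronic energy, B3LYP-D3(BJ)/def2-SVP, the gas phase, with a barrier measured from the complex of the two partners. By bond order is meant the Wiberg bond order in the IAO basis, by charge the IAO charge.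

Where along the path does the transition state lie? 34% of the stretch of the path in which the bonds change lies before the transition state. And how high is it? The calculation finds a barrier of 14.6 kcal/mol at B3LYP-D3(BJ)/def2-SVP in the gas phase, in electronic energy, above the complex of the two partners. Beside it goes a barrier of 17.0 kcal/mol at ωB97M-V/def2-TZVP//B3LYP-D3(BJ)/def2-SVP in the gas phase, in electronic energy, above the complex of the two partners.

Next, C1-C4 and O5-C3 at this same point. Once 34% of the stretch of the path in which the bonds change lies behind, the electronic energy at B3LYP-D3(BJ)/def2-SVP in the gas phase has come to 14.6 kcal/mol above the complex of the two partners; C1-C4 measures 2.30 Å (bond order 0.23), O5-C3 measures 2.20 Å (0.28).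

Which of the two new bonds has come further at the transition state? O5-C3 and C1-C4 are about equally far along at the transition state. And is that transition state early or late? At the transition state the two forming bonds stand, on average, at 27% of their change in bond order; under 40% counts as early and over 60% as late, so it is early; the per cent of the stretch measures something else, the place on the way.

Over the whole path, do C1-C4 and O5-C3 change one after the other, or along with each other? Along the path O5-C3 and C1-C4 change together. At what place has each of them made half of its change? O5-C3 has made half of its change by 50% of the stretch of the path in which the bonds change, and C1-C4 has made half of its change by 55% of that stretch. Along the path the bonds change in one stage.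

Next stop, same two bonds, C1-C4 and O5-C3: once 97% of the stretch of the path in which the bonds change lies behind, the electronic energy at B3LYP-D3(BJ)/def2-SVP in the gas phase has come to 25.6 kcal/mol below the complex of the two partners; C1-C4 measures 1.66 Å (bond order 0.86), O5-C3 measures 1.54 Å (0.88).

At 97% of that stretch the path is not yet at its end: the energy there lies 10.7 kcal/mol above the minimum at the product end of the path. The calculation gives a reaction energy of -36.3 kcal/mol at B3LYP-D3(BJ)/def2-SVP in the gas phase, in electronic energy, between the minima at the two ends of the path. B3LYP-D3(BJ)/def2-SVP puts this step's reaction energy too high: on the same geometries ωB97M-V/def2-TZVP gives -47.1 kcal/mol.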